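`Fc1ccccc1[C:7]#[N+:2][S-:3].COC[C:9]#[CH:4]>>COC[c:9]1[s:3][n:2][c:7](-c2ccccc2F)[cH:4]1`

`Fc1ccccc1[C:7]#[N+:2][S-:3].CCO[C:9]#[CH:4]>>CCO[c:9]1[s:3][n:2][c:7](-c2ccccc2F)[cH:4]1`

The two reactions shown share their class: either one, taken from left to right as drawn, is a 1,3-dipolar cycloaddition of a nitrile sulfide to an alkyne.

The one change between the two structures lies on the alkyne: the methoxymethyl member carries a methoxymethyl group on C9, where the ethoxy member carries an ethoxy group. On the left-hand side of each reaction stand two molecules. One is the nitrile sulfide common to both members, with a fluorophenyl ring on C7, a triple bond from C7 to N2, a formal positive charge on N2 and a formal negative charge on S3. The other is a terminal alkyne, with a triple bond between C9 and C4 and a hydrogen on C4. On the right-hand side stands one molecule, with a five-membered ring of one sulfur, one nitrogen and three carbons, and with no formal charges. In both members, two bonds form: C7-C4 and S3-C9. The triple bonds C7-N2 and C4-C9 are gone, and the same atoms stay joined within the ring. In the methoxymethyl member the group is attached to C9 through its methylene carbon, and its oxygen is one atom removed from C9. In the ethoxy member the oxygen of the group is attached directly to C9. On both sides the group sits on C9, an atom whose bonds change: an alkyne carbon on the left, and on the right a ring carbon bonded to S3 and C4.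

Two reaction energies within 1.0 kcal/mol of each other are too close to call; otherwise the more negative one is named as the lower; the same structures, optimised at B3LYP-D3(BJ)/def2-SVP, are used for both kinds of energy, and the harmonic frequencies come from that level; the level B3LYP-D3(BJ)/def2-SVP and the gas phase are common to the four reaction energies; either member's reaction energy is a difference between the separate, relaxed molecules of the two sides: right-hand side less left-hand side; the conditions behind a free energy are an ideal gas at 1 atm for each molecule, and 298.15 K; a product that is one molecule has less free motion than the two reactants had, and only the free energy counts that loss of entropy.

Taken in electronic energy, the reaction energy is -83.3 kcal/mol in the methoxymethyl member's case and -87.1 kcal/mol in the ethoxy member's; the ethoxy member's reaction energy is the lower of the two, by 3.8 kcal/mol.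

In free energy the reaction energy of the methoxymethyl member is -65.6 kcal/mol and that of the ethoxy member -69.0 kcal/mol: a difference of 3.4 kcal/mol, and the ethoxy member lies lower.

Run the ethoxy member's reaction forwards and the methoxymethyl member's backwards, on paper: the energy of that exchange is the ethoxy member's reaction energy less the methoxymethyl member's.

On going from electronic energy to free energy the reaction energy of the methoxymethyl member shifts by +17.7 kcal/mol, the one of the ethoxy member by +18.1 kcal/mol; with its sign, the difference is -3.8 kcal/mol before and -3.4 kcal/mol after the change, 0.4 kcal/mol apart.

Within the class (363 counted pairs from 281 reactions), one reaction energy shifts by 16.9 kcal/mol and a pair's difference by 0.3 kcal/mol (median sizes); in eight pairs out of ten the difference changes by 0.8 kcal/mol at most; 186 pairs can be ranked in electronic energy, and in free energy the ranking is unchanged in 170, reversed in none and lost, as too close, in 16; this pair was itself counted.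

Given a further pair from this class, take the difference in free energy to be its value in electronic energy: within 0.8 kcal/mol of that value eight times out of ten; the ranking is kept in 170 of 186 ranked pairs; single reaction energies are shifted at least twice as much, 16.9 kcal/mol against 0.3 kcal/mol in the median; agreement between the two settings is counted; the accuracy of the harmonic treatment is a separate matter.

Carried over unchanged, this pair's difference would be off by 0.4 kcal/mol, within the 0.8 kcal/mol allowed; the ranking is the same both times: the ethoxy member lies lower in electronic energy and in free energy.

How often such an estimate holds was counted on some computed cases of the class; for further cases it may hold less often.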